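Bonds to make and break in `C[Si](C)(C)C[C:9](=[CH2:2])/[CH:1]=[CH:6]\[CH3:4]>>C[Si](C)(C)C/[C:9]([CH3:2])=[CH:1]/[CH:6]=[CH2:4]`: H4-C2 forms, H4-C4 breaks. That is the whole list of sigma bonds that change, and both belong to one hydrogen.

Reading the left side, the chain runs C2, C9, C1, C6, C4. C2 is a methylene end, double-bonded to C9. C9 carries the trimethylsilylmethyl group and a single bond to C1. C1 is double-bonded to C6, drawn with C9 and C4 cis across that double bond. C6 holds C4, a methyl carbon, and H4 is one of the three hydrogens on C4. So H4 has to travel from one end of a five-carbon chain to the other, a sigmatropic hydrogen shift along a conjugated diene.

Now the hydrogen count. C4 starts with three hydrogens and ends with two; C2 starts with two and ends with three. C1 and C6 each keep their one hydrogen.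

The double bonds have to answer to that. C4-C6 rises to a double bond. C1-C9 rises to a double bond. C6-C1 drops to a single bond. C9-C2 drops to a single bond. The right side is therefore a conjugated diene as well, now C9, C1, C6, C4, with C2 as a methyl group on C9 and C4 as the new methylene end. The trimethylsilylmethyl group stays on C9, and no bond to silicon changes.

So how high is the barrier to moving H4 from C4 to C2?

Energies are electronic, at B3LYP-D3(BJ)/def2-SVP; the barrier is counted from the minimum at the reactant end of the path; each number in a solvent rests on single points at the gas-phase geometries and is set against the gas phase; 0.5 kcal/mol or less counts as about the same. For this shift of H4 the calculation finds a barrier of 32.7 kcal/mol in the gas phase. H4 is the one atom that changes its bonding partner. The conductor-like model lowers the barrier by 0.1 kcal/mol in acetonitrile and lowers it by 0.1 kcal/mol in toluene: both count as about the same as in the gas phase. C2 and C4 are the two carbons that exchange H4. SMD lowers the barrier by 0.4 kcal/mol in acetonitrile and lowers it by 0.4 kcal/mol in toluene: both count as about the same as in the gas phase. Which of the two continuum models is used, the conductor-like one or SMD, moves the barrier by no more than 0.5 kcal/mol for either solvent. Charges are IAO charges. The named atoms are the chain carbons C2, C9, C1, C6 and C4 and the hydrogen H4: at them H4-C2 forms, H4-C4 breaks, C4-C6 and C1-C9 rise to double bonds, and C6-C1 and C9-C2 drop to single bonds. Signs aside, the named atoms bear about as much charge at the transition state as at the reactant end of the path. In every 100 steps computed alike whose named atoms bear about as much charge, signs aside, at the transition state, acetonitrile in the conductor-like model lowers the barrier in 54, raises it in 13 and leaves it about the same in 33: this step belongs to the 33 with about the same barrier; in SMD acetonitrile leaves this step's barrier about the same.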